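`[c:8]12[c:6]([n:4]n(C)c2c(Cl)c(OCC(O)=O)c[cH:7]1)-[c:9]1[cH:2]ccc[c:5]1[Cl:1]`

This molecule holds three rings. A six-membered carbon ring is fused along one edge to a five-membered ring that contains two bonded nitrogens, and C8 is one of the two fusion carbons. The third, a benzene ring, hangs from C6 of the five-membered ring through a single bond to C9. The fused six-membered ring bears H7, a chlorine and an ether chain ending in a carboxylic acid, and a methyl group sits on the nitrogen bonded to N4.

`[c:8]12[c:6]([n:4]n(C)c2c(Cl)c(OCC(O)=O)c[cH:7]1)-[c:9]1[cH:2]ccc[c:5]1[Cl:1]`

Geometries and energies stem from a neural network potential, OrbMol v2. The moving part is C9-C6, the bond that carries the benzene ring. The motion is the passage of two joined aromatic rings through one plane. Of the four atoms beside the axis, C2 bears a hydrogen, C5 bears a chlorine, N4 is bare and C8 belongs to a fused ring. Going through the plane brings C5 past N4 and C2 past C8. Only this passage was computed, not the one that brings C5 past C8.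

The forecaster read the drawing and set aside the distant chlorine, the ether acid chain and the methyl group as having almost no bearing on this torsion. The forecaster saw that in the flat form computed Cl1 sat beside the bare nitrogen N4, making the contact one between the chlorine and a lone pair, and judged this the easier of the two flat passages, because the outward splay of a five-membered ring left extra room. Still, the forecaster reasoned that the chlorine and the nitrogen lone pair repelled each other electrostatically, and that the conjugation gained on flattening only partly offset this. On the other side the forecaster pictured H2 meeting H7 in a moderately repulsive contact that needed some bond-angle opening. The barrier was therefore taken as a modest chlorine-nitrogen repulsion plus this hydrogen contact, partly relieved by in-plane bending, and it was judged smaller than that of a biphenyl with an ortho chlorine. For the resting shape, the forecaster supposed that the chlorine and H7 together pushed the rings well out of plane while conjugation held them short of perpendicular.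

What did the calculation give? The potential was fitted to ωB97M-V with def2-TZVPD. How far do the rings turn against each other? The twist of one ring against the other moves from about 55° through 0° in the transition structure to about 55°. The dihedral angle C5-C9-C6-C8 measures 180° at the saddle point. What happens at the two contacts of the passage? Where C5 passes N4, the nearest approach is Cl1···N4 at 2.87 Å. Where C2 passes C8, the nearest approach is H2···H7 at 1.80 Å. What do the atoms at the axis do? The angle C5-C9-C6 moves from 124° before the turn to 125° at the transition state and to 123° after the turn. C9-C6 stands at 1.48 Å at the transition state, against 1.47 Å before the turn and 1.47 Å after the turn. What does the passage cost? Barriers start from the first minimum, as gas-phase electronic energy. The climb to the saddle point costs a 5.3 kcal/mol barrier. The path began from a single initial conformer. The end lies at 0.0 kcal/mol against the start, which counts as level. How did the forecast fare? The guess of 4.5 kcal/mol for the barrier ended up 0.8 kcal/mol too low. The guess of 50° for the twist at the start was about 5° too narrow.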